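`[N-:1]=[N+:9]=[O:8].CCOC(=O)[CH:2]=[C:5](C)C>>CCOC(=O)[C@H:2]1[N:1]=[N:9][O:8][C:5]1(C)C`

`[N-:1]=[N+:9]=[O:8].CC(C)C[CH:2]=[C:5](C)C>>CC(C)C[C@@H:2]1[N:1]=[N:9][O:8][C:5]1(C)C`

The two reactions drawn here belong to one class: read from left to right, each is a 1,3-dipolar cycloaddition of nitrous oxide to an alkene.

Both reactions share the same nitrous oxide, a chain of three atoms with N1 at one end, O8 at the other and N9 in the centre, drawn with a negative charge on N1 and a positive charge on N9. Both also share the same alkene core: a double bond C2-C5 in which C5 carries two methyl groups and C2 carries one hydrogen. The two ends of the chain attach to the two alkene carbons: O8-C5 forms and N1-C2 forms. No bond breaks outright; C5-C2 drops to a single bond, and O8-N9 drops to a single bond. One group differs, the remaining substituent on C2. In the ethoxycarbonyl member it is an ester group, joined to C2 through its carbonyl carbon; in the isobutyl member it is an alkyl group, joined to C2 through a methylene carbon. This group therefore sits directly on an atom that gains a bond. Each product is a neutral ring of five atoms, running C2, N1, N9, O8, C5, with a double bond between N1 and N9 and the two methyl groups on C5.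

The barriers are given in electronic energy, in the gas phase; the zero of both barriers is the separated molecules; two barriers that lie 1.0 kcal/mol or less apart count as too close to call; no structure is optimised anew for either level: the geometries are those of B3LYP-D3(BJ)/def2-SVP. The ethoxycarbonyl member comes to a barrier of 24.0 kcal/mol at B3LYP-D3(BJ)/def2-SVP, the isobutyl member to one of 22.3 kcal/mol: the two lie 1.7 kcal/mol apart, and the isobutyl member has the lower barrier. For the ethoxycarbonyl member the barrier at B3LYP-D3(BJ)/def2-TZVP is 27.5 kcal/mol, for the isobutyl member it is 25.7 kcal/mol; between the two lies a gap of 1.8 kcal/mol, the isobutyl member being the lower. The barriers move by +3.5 kcal/mol for the ethoxycarbonyl member and by +3.4 kcal/mol for the isobutyl member between B3LYP-D3(BJ)/def2-SVP and B3LYP-D3(BJ)/def2-TZVP; taken as the isobutyl member's barrier less the ethoxycarbonyl member's, the gap is -1.7 kcal/mol at B3LYP-D3(BJ)/def2-SVP and -1.8 kcal/mol at B3LYP-D3(BJ)/def2-TZVP, a move of 0.1 kcal/mol. For the 107 pairs counted in this class, which 124 reactions make up, a barrier's move has a median size of 3.3 kcal/mol, a gap's move one of 0.3 kcal/mol, and eight of ten gaps move by no more than 0.5 kcal/mol; among the 56 pairs with a called gap at B3LYP-D3(BJ)/def2-SVP the order is the same at B3LYP-D3(BJ)/def2-TZVP for 52, the other way round for none and too close to call for 4; this pair is among those counted. With a further pair of the class in view, carry the gap over from B3LYP-D3(BJ)/def2-SVP to B3LYP-D3(BJ)/def2-TZVP unchanged and allow 0.5 kcal/mol, which covers eight cases of ten; against a gap's 0.3 kcal/mol, a barrier's own median move is 3.3 kcal/mol: twice as much or more; these numbers are on the change of level alone, not on how true either level is. This pair's gap moves by 0.1 kcal/mol, within the allowance of 0.5 kcal/mol; the pair's order holds: the isobutyl member has the lower barrier at B3LYP-D3(BJ)/def2-SVP and at B3LYP-D3(BJ)/def2-TZVP.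

How often such an estimate holds was counted on some computed cases of the class; for further cases it may hold less often.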